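Let us begin with what hangs on the reacting atoms. The diene is `Cl[C:8]1=[CH:4][CH:5]=[CH:7]C1`, a ring of five atoms in which C8 carries the chlorine and the other terminus, C7, carries a hydrogen. A methylene group of the ring joins C7 to C8. The dienophile is `CC(=O)OC[CH:1]=[O:3]`: its carbonyl group is C1 and O3, and C1 carries a hydrogen and the acetoxymethyl group.

Two bonds form on every path, and the fork lies in which atom goes where. On the ortho paths C8-C1 forms and C7-O3 forms; on the meta paths C7-C1 forms and C8-O3 forms. Each pairing comes as exo and as endo. We have four paths to follow: exo ortho, endo meta, exo meta and endo ortho. Written out, the exo ortho path is `Cl[C:8]1=[CH:4][CH:5]=[CH:7]C1.CC(=O)OC[CH:1]=[O:3]>>CC(=O)OC[C@@H:1]1[C@:8]2(Cl)C[C@@H:7]([CH:5]=[CH:4]2)[O:3]1`, and the endo meta path is `Cl[C:8]1=[CH:4][CH:5]=[CH:7]C1.CC(=O)OC[CH:1]=[O:3]>>CC(=O)OC[C@@H:1]1[C@H:7]2C[C@:8](Cl)([CH:4]=[CH:5]2)[O:3]1`. We will want to say how far each bond has come, and here by bond order is meant the Wiberg bond order in the IAO basis, at B3LYP-D3(BJ)/def2-SVP. In the drawn products C4-C5 rises to a double bond, C8-C4 drops to a single bond, C5-C7 drops to a single bond, and C1-O3 drops to a single bond.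

We have a blind forecast to set down, made from the structures alone. The forecaster reasoned that the chlorine on C8 would be a weak lone-pair donor and would raise the electron density at C7. The forecaster argued that C1 would be the electrophilic end, and that C1 should bond to C7 with O3 closing onto C8. The forecaster thought that O3 on C8 would also be stabilised by the adjacent chlorine. The forecaster thought that the ortho pairing would ask C1 to attack the less nucleophilic chlorine-bearing carbon, and that both ortho paths should lie higher. The forecaster expected that endo would lie below exo in each pairing, through a small extra stabilisation. The forecaster judged that the regiochemical gap should be the larger one.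

Unless something else is named, barriers are counted from the separated molecules and given in electronic energy, in the gas phase, at ωB97M-V/def2-TZVP//B3LYP-D3(BJ)/def2-SVP. The blind forecast that the barriers would rise in the order the endo meta path, the exo meta path, the endo ortho path and the exo ortho path does not hold: in rising order of the barrier in electronic energy above the separated molecules at ωB97M-V/def2-TZVP//B3LYP-D3(BJ)/def2-SVP in the gas phase: the endo ortho path, 17.2 kcal/mol, and the endo meta path, 17.3 kcal/mol, about the same; the exo meta path, 19.3 kcal/mol; the exo ortho path, 21.1 kcal/mol.

At each transition state the reacting atoms form a ring of six atoms. We walk the exo ortho path to its saddle point, and there the calculation has C8-C1 at 2.01 Å and C7-O3 at 2.03 Å at the transition state of the exo ortho path. As for progress, C8-C1 has covered 52% of the way to its product bond order, and C7-O3 has covered 40% of the way to its product bond order.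

Now the endo meta path, where the pairing of atoms is the other one. The optimised structure has C7-C1 at 1.94 Å and C8-O3 at 2.14 Å at the transition state of the endo meta path. Reading the bond orders there, C7-C1 has covered 55% of the way to its product bond order, and C8-O3 has covered 31% of the way to its product bond order. At the transition state of the endo meta path, C7-C1 is further along than C8-O3.

The exo meta path comes next, and its saddle point shows C7-C1 at 1.94 Å and C8-O3 at 2.15 Å at the transition state of the exo meta path. C7-C1 has covered 55% of the way to its product bond order, and C8-O3 has covered 30% of the way to its product bond order. Here again, C7-C1 is further along than C8-O3 at the transition state of the exo meta path.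

That leaves the endo ortho path, whose transition state has C8-C1 at 2.00 Å and C7-O3 at 2.05 Å at the transition state of the endo ortho path. C8-C1 has covered 51% of the way to its product bond order, and C7-O3 has covered 38% of the way to its product bond order. Looking across the set of saddle points, the transition state is central in all four paths.

Now the gaps. We start with the two endo paths, where the barrier in electronic energy above the separated molecules at ωB97M-V/def2-TZVP//B3LYP-D3(BJ)/def2-SVP in the gas phase of the endo meta path and that of the endo ortho path lie 0.1 kcal/mol apart, which counts as about the same. The endo ortho path and the endo meta path lie too close to name a winner. Beside them, the barrier in electronic energy above the separated molecules at ωB97M-V/def2-TZVP//B3LYP-D3(BJ)/def2-SVP in the gas phase of the exo meta path lies 2.1 kcal/mol above that of the endo ortho path. For the exo ortho path, the barrier in electronic energy above the separated molecules at ωB97M-V/def2-TZVP//B3LYP-D3(BJ)/def2-SVP in the gas phase of the exo ortho path lies 3.9 kcal/mol above that of the endo ortho path. The four barriers span a range of 3.9 kcal/mol between the lowest and the highest value of the barrier in electronic energy above the separated molecules at ωB97M-V/def2-TZVP//B3LYP-D3(BJ)/def2-SVP in the gas phase in the series.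

Now the reaction energies, path by path. The exo ortho path has a reaction energy of -13.3 kcal/mol in electronic energy between the separate, relaxed molecules of the two sides at ωB97M-V/def2-TZVP//B3LYP-D3(BJ)/def2-SVP in the gas phase on the exo ortho path. The endo meta path comes to a reaction energy of -15.2 kcal/mol in electronic energy between the separate, relaxed molecules of the two sides at ωB97M-V/def2-TZVP//B3LYP-D3(BJ)/def2-SVP in the gas phase on the endo meta path. For the exo meta path we write down a reaction energy of -14.3 kcal/mol in electronic energy between the separate, relaxed molecules of the two sides at ωB97M-V/def2-TZVP//B3LYP-D3(BJ)/def2-SVP in the gas phase on the exo meta path. The endo ortho path shows a reaction energy of -14.9 kcal/mol in electronic energy between the separate, relaxed molecules of the two sides at ωB97M-V/def2-TZVP//B3LYP-D3(BJ)/def2-SVP in the gas phase on the endo ortho path.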